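The bonds that have to change in this step carry the atom labels of the reaction as drawn: `O=c1o[cH:7][cH:1][c:8](-c2ccccc2)[cH:3]1.C[C:2]#[CH:9]>>C[C:2]1=[CH:9][C@H:7]2OC(=O)[C@@H:3]1[C:8](c1ccccc1)=[CH:1]2`. As drawn, from left to right, this step is a Diels-Alder reaction of a 2-pyrone with an alkyne. The pyrone `O=c1o[cH:7][cH:1][c:8](-c2ccccc2)[cH:3]1` is a six-membered ring of five carbons and one oxygen. Its ring oxygen is bonded to C7 and to the carbonyl carbon, and from C7 the ring runs on through C1 and C8 to C3, which is bonded to the carbonyl carbon. C7, C1 and C3 each bear one hydrogen, and C8 bears the phenyl group. The four carbons C3, C8, C1 and C7 make up the diene: C3-C8 and C1-C7 are its double bonds, C8-C1 is the single bond between them, and C3 and C7 are its two ends. C3 stands next to the carbonyl carbon, and C7 stands next to the ring oxygen. The alkyne `C[C:2]#[CH:9]` is propyne. Its triple bond is C2-C9, with the methyl group on C2 and the terminal hydrogen on C9. Two bonds form. C3-C2 forms between the diene end beside the carbonyl carbon and the alkyne carbon that bears the methyl group. C7-C9 forms between the diene end beside the ring oxygen and the alkyne carbon that bears the hydrogen. C3-C8 drops to a single bond, and C1-C7 drops to a single bond. C8-C1 rises to a double bond. C2-C9 drops to a double bond. The product `C[C:2]1=[CH:9][C@@H:7]2[CH:1]=[C:8](c3ccccc3)[C@H:3]1C(=O)O2` is a bicyclic lactone. Its new six-membered carbocycle runs through C3, C2, C9, C7, C1 and C8, and the ester group bridges C3 and C7, with its carbonyl carbon on C3 and its oxygen on C7. The new ring holds two double bonds, one between C2, with the methyl group, and C9, with its hydrogen, and one between C8, with the phenyl group, and C1, with its hydrogen. Counted from the separated molecules; in this class two molecules meet at the saddle point; all at B3LYP-D3(BJ)/def2-SVP, geometries and harmonic frequencies too, as ideal gases at 298.15 K and 1 atm each. A Gibbs free energy of activation adds to the electronic barrier the changes in zero-point energy, thermal enthalpy and, times minus the temperature, entropy. The barrier goes from 19.5 kcal/mol in electronic energy to 32.3 kcal/mol in free energy: by +12.8 kcal/mol. Two molecules become one unit at the saddle point, so free motion turns into vibration: the entropy term alone comes to +12.4 kcal/mol. 157 reactions of the class are counted: their median correction is +13.5 kcal/mol, and four of five run from +12.4 kcal/mol to +14.8 kcal/mol; here it lies inside that range. Adding 13.5 kcal/mol to the electronic barrier of each of these reactions gave the one in free energy to within 1.3 kcal/mol in at least four cases in five: the margin to keep. This reaction's own sum, 33.0 kcal/mol, misses the computed 32.3 kcal/mol by 0.7 kcal/mol: inside the margin.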